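`C[N+:5]([B-:1](F)(F)[CH2:4][CH:6]=[CH2:3])=[C:9](C)C`

A: Take the ring of six reacting atoms: B1, C4, C6, C3, C9 and N5. The step as drawn is `C[N+:5]([B-:1](F)(F)[CH2:4][CH:6]=[CH2:3])=[C:9](C)C>>C[N:5]([B:1](F)F)[C:9](C)(C)[CH2:3][CH:6]=[CH2:4]`.
B: Name it.
A: As drawn, from left to right, this step is a transfer of the allyl group from boron to the imine carbon within the adduct of an allylborane with an imine, over a ring of six, giving an aminoborane.
B: Trace the ring for me.
A: B1 is bonded to C4 and to N5, and it carries two fluorines and a formal negative charge. C4 is a methylene joined to C6, and C6 is joined to C3, a methylene end, by a double bond. N5 carries a methyl group and a formal positive charge, and it is joined by a double bond to C9, which carries two methyl groups. The gap in the ring lies between C3 and C9.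
B: And the bonds that change, going by the two drawings?
A: C3-C9 forms and C4-B1 breaks. C6-C4 rises to a double bond, C3-C6 drops to a single bond, and so does N5-C9. In the drawn product C9 carries C3, and C4 has become the methylene end of the allyl group. B1 keeps its two fluorines and its bond to N5, and boron and nitrogen are uncharged.
B: The drawings leave the place and the height of the transition state open. Give me the terms first.
A: The setting, unless another is named: electronic energy, B3LYP-D3(BJ)/def2-SVP, the gas phase, with a barrier measured from the minimum at the reactant end of the path. Alongside it, by bond order is meant the Wiberg bond order in the IAO basis.
B: Which atoms do we watch along the path?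
A: Watch C3 with C9, and C4 with B1. 2% of the way along the stretch of the path in which the bonds change, the electronic energy at B3LYP-D3(BJ)/def2-SVP in the gas phase lies 3.2 kcal/mol above the minimum at the reactant end of the path; C3-C9 measures 2.70 Å (bond order 0.06), C4-B1 measures 1.66 Å (0.81).
B: Where does the transition state lie?
A: The transition state comes at 46% of the stretch of the path in which the bonds change.
B: How high does it stand?
A: The calculation gives a barrier of 11.3 kcal/mol above the minimum at the reactant end of the path, in electronic energy at B3LYP-D3(BJ)/def2-SVP in the gas phase. Right beside it stands a barrier of 14.5 kcal/mol above the minimum at the reactant end of the path, in electronic energy at ωB97M-V/def2-TZVP//B3LYP-D3(BJ)/def2-SVP in the gas phase.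
B: Is that transition state early or late?
A: At the transition state the two forming and breaking bonds stand, on average, at 43% of their change in bond order; under 40% counts as early and over 60% as late, so it is central; the per cent of the stretch measures something else, the place on the way. The ring of reacting atoms is a chair there: its six atoms lie roughly as in the chair form of cyclohexane. The path has a single stage.
B: What do C3-C9 and C4-B1 show beyond the transition state?
A: 73% of the way along the stretch of the path in which the bonds change, the electronic energy at B3LYP-D3(BJ)/def2-SVP in the gas phase lies 0.3 kcal/mol above the minimum at the reactant end of the path; C3-C9 measures 1.70 Å (bond order 0.84), C4-B1 measures 2.13 Å (0.23). The path goes on beyond the point at 73% of that stretch: the energy there is still 13.5 kcal/mol above the minimum at the product end of the path. The step has a reaction energy of -13.2 kcal/mol between the minima at the two ends of the path, in electronic energy at B3LYP-D3(BJ)/def2-SVP in the gas phase.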